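`C[C:1]1=[C:9](C2CCC2)[C@H:7]2CC[C@@H:3]1[C:4]2=[O:6]>>C[C:1]1=[CH:3]CC[CH:7]=[C:9]1C1CCC1.[C-:4]#[O+:6]`

`C[C:1]1=[C:9](c2cccc(F)c2)[C@@H:7]2CC[C@H:3]1[C:4]2=[O:6]>>C[C:1]1=[CH:3]CC[CH:7]=[C:9]1c1cccc(F)c1.[C-:4]#[O+:6]`

Read from left to right, both reactions drawn here are of one class: each is a cheletropic loss of carbon monoxide from a cyclic ketone to a diene.

The cyclobutyl member and the 3-fluorophenyl member differ in one group, the one on C9: a cyclobutyl ring in the cyclobutyl member, and a phenyl ring with fluorine at its meta position in the 3-fluorophenyl member. Each reactant is a bridged bicyclic ketone with seven ring carbons. The carbonyl carbon C4, double-bonded to O6, is the one-atom bridge between the bridgehead carbons C3 and C7. One two-atom bridge is a pair of methylene carbons; the other holds the double bond between C1 and C9. C1 carries a methyl group and is bonded to C3, while C9 is bonded to C7. In both reactions C7-C4 breaks and C3-C4 breaks, and the drawing has no newly joined pair of atoms. C7-C9 rises to a double bond, C1-C3 rises to a double bond, and C9-C1 drops to a single bond. C4-O6 rises to a triple bond as drawn. The varied group sits on C9, an atom that keeps its three neighbours, and C9 stands next to C7, one end of a breaking bond. C4 and O6 depart as carbon monoxide. The other product of each member is a diene with a six-membered ring, carrying the methyl group and the varied group on adjacent ring carbons.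

The barriers are given in electronic energy, in the gas phase; no structure is optimised anew for either level: the geometries are those of B3LYP-D3(BJ)/def2-SVP; no lower barrier is named where the two lie within 1.0 kcal/mol; for either member a barrier is the height above the reactant at its lowest located minimum.

At M06-2X/def2-TZVP, the cyclobutyl member has a barrier of 37.8 kcal/mol and the 3-fluorophenyl member one of 37.0 kcal/mol; at 0.8 kcal/mol apart the two are too close to call.

For the cyclobutyl member the barrier at ωB97M-V/def2-TZVP is 40.4 kcal/mol, for the 3-fluorophenyl member it is 39.3 kcal/mol: the two lie 1.1 kcal/mol apart, and the 3-fluorophenyl member has the lower barrier.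

From M06-2X/def2-TZVP to ωB97M-V/def2-TZVP the cyclobutyl member's barrier moves by +2.6 kcal/mol and the 3-fluorophenyl member's by +2.3 kcal/mol; the gap, the 3-fluorophenyl member's barrier less the cyclobutyl member's, goes from -0.8 kcal/mol to -1.1 kcal/mol: a move of 0.3 kcal/mol.

Taking the counted pairs of the class together, 320 pairs of 264 reactions, the sizes of the moves have these medians: 2.4 kcal/mol for a barrier, 0.2 kcal/mol for a gap; for eight of ten gaps the move is 0.4 kcal/mol or less; 144 of the pairs have a gap that is called at M06-2X/def2-TZVP: at ωB97M-V/def2-TZVP the order is kept in 123 of these, turned round in none and too close to call in 21; the count takes in this pair too.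

Turning to a further pair of the class, what the gap is at M06-2X/def2-TZVP serves as the estimate at ωB97M-V/def2-TZVP, and eight of ten stay within 0.4 kcal/mol of that; against a gap's 0.2 kcal/mol, a barrier's own median move is 2.4 kcal/mol: twice as much or more; these numbers leave aside how near either level comes to the truth.

The gap of this pair moves by 0.3 kcal/mol, which lies within the 0.4 kcal/mol that covers eight cases of ten; the order of the two is too close to call at M06-2X/def2-TZVP and called at ωB97M-V/def2-TZVP, with the 3-fluorophenyl member the lower.

How often such an estimate holds was counted on some computed cases of the class; for further cases it may hold less often.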